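The forecaster saw the structures, the bonds that change, the level and the medium. It saw no number of the calculation. I start where it started, with the reaction as drawn: `C[C@H]1N[C@H:4]1[C@@H:2]1[O:6][CH2:3]1>>C[C@H]1N[C:4]1=[CH2:2].[O:6]=[CH2:3]`.

I read the drawing step by step. The reactant has two rings of three atoms. One ring holds nitrogen and C4. The other holds C2, C3 and O6. C4 and C2 are joined by a single bond. Now the changes. The C2-C3 bond breaks. The C2-O6 bond breaks. C3 and O6 leave as `[CH2:3]=[O:6]`, and C3-O6 rises to a double bond. H4 starts on C4 and ends on C2. So C4-H4 breaks, C2-H4 forms, and C4-C2 rises to a double bond. The other product is `[CH2:2]=[C:4]1N[C@@H]1C`, with a methylene end on the ring of C4. I count three bonds that break and one that forms. That much is certain from the drawing.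

Next I retell what the forecaster made of it, and I keep that apart from the numbers. It pictured a fragmentation of the three-membered ether ring coupled to a hydrogen shift. It reasoned that C2 would turn carbene-like as it shed both ring bonds. The forecaster argued that this deficiency would pull H4 across in the same motion. It reasoned that two strong sigma bonds at C2 would have to stretch before that pull set in. The forecaster thought the new pi bonds would pay back only at the end of the path. It thought the nitrogen on C4 could ease the cost a little. The forecaster concluded that these costs would fix the barrier. It expected the C2-O6 bond to be well elongated at the transition state. It expected the hydrogen transfer to trail the ring opening and C4-H4 to be stretched moderately. The forecaster concluded that the transition state would be central because the ring bonds would be largely broken and neither pi bond would be well formed.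

Now the calculation, bond by bond. I take C4-H4. The path opens with a C4-H4 distance of 1.10 Å at the reactant end of the path. It passes through a C4-H4 distance of 1.45 Å at the transition state. The forecast of 1.32 Å for C4-H4 was 0.13 Å too short.

I move to the carbon that receives the hydrogen. Here the calculation has a C2-H4 distance of 1.31 Å, and the path ends with a C2-H4 distance of 1.09 Å at the product end of the path. C4-H4 at the transition state, 1.45 Å, is longer than C2-H4, 1.31 Å.

Then the ring bond to oxygen. It begins with a C2-O6 distance of 1.42 Å at the reactant end of the path and stands at a C2-O6 distance of 2.13 Å at the transition state. The forecast of 2.00 Å for C2-O6 was 0.13 Å too short, which counts as a hit.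

The other ring bond, C2-C3, shows a C2-C3 distance of 1.47 Å at the reactant end of the path and a C2-C3 distance of 1.55 Å at the transition state.

What moves in the imaginary mode? The saddle point carries a single imaginary frequency of 1230i cm-1. Of the stretching of the four forming and breaking bonds in the imaginary mode, C4-H4 makes up 55%. Of the stretching of the four forming and breaking bonds in the imaginary mode, C2-H4 makes up 40%. Of the stretching of the four forming and breaking bonds in the imaginary mode, C2-O6 makes up 4%.

Now the height of the climb. I fix the convention once: what follows is electronic energy at M06-2X/def2-TZVP on geometries from B3LYP-D3(BJ)/def2-SVP in the gas phase wherever nothing else is named, with each barrier counted from the minimum at the reactant end of the path. On the geometries optimised at B3LYP-D3(BJ)/def2-SVP, the saddle point's and those of the minima on both sides, the barrier in electronic energy above the minimum at the reactant end of the path in the gas phase comes to 74.5 kcal/mol at B3LYP-D3(BJ)/def2-SVP, 79.3 kcal/mol at ωB97M-V/def2-TZVP and 82.2 kcal/mol at M06-2X/def2-TZVP. The blind forecast of 58.0 kcal/mol for the barrier in electronic energy above the minimum at the reactant end of the path at M06-2X/def2-TZVP//B3LYP-D3(BJ)/def2-SVP in the gas phase was 24.2 kcal/mol too low. The step closes on a 15.7 kcal/mol reaction energy in electronic energy between the minima at the two ends of the path at M06-2X/def2-TZVP//B3LYP-D3(BJ)/def2-SVP in the gas phase.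

One question remains, the look of the transition state. The charges are IAO charges and the bond orders are of Wiberg's kind, in the IAO basis, at B3LYP-D3(BJ)/def2-SVP. I go through the changing bonds in pairs. The two bonds of the hydrogen show C2-H4 with a bond order of 0.49 at the transition state and C4-H4 with a bond order of 0.37. The two ring bonds show C2-C3 with a bond order of 0.88 and C2-O6 with a bond order of 0.26. The remaining pair shows C4-C2 with a bond order of 1.20 and C3-O6 with a bond order of 1.18. Oxygen O6 carries a charge of -0.41 e on O6 at the reactant end of the path and a charge of -0.64 e on O6 at the transition state.

I put each bond on its scale. For the bond to oxygen, C2-O6 has made 73% of its change in bond order. For the bond to C3, C2-C3 has made 11% of its change in bond order. The forecaster expected both ring bonds to be largely broken at the transition state, but C2-C3 is far less broken than that. For the bond that H4 leaves, C4-H4 has made 60% of its change in bond order. For the bond that H4 enters, C2-H4 has made 52% of its change in bond order. As for the sequence, along the path C2-O6 changes before C2-C3. For the hydrogen, along the path C4-H4 and C2-H4 change together. On the overall shape, the path runs in one stage. Across the whole set, on average the four forming and breaking bonds stand at 49% of their change in bond order at the transition state. The blind forecast that the transition state would be central holds: this is a central transition state.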